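Let us look at the board. In `CC(C)/[CH:6]=[S+:5]/[O-:4]` the isopropyl group and a hydrogen sit on C6, C6 is double bonded to S5, and S5 carries O4, with a formal plus on sulfur and a formal minus on oxygen. In `[CH:8]#[C:2]COC(=O)OC` the triple bond runs from C8, which bears a hydrogen, to C2, which bears the methylene of the carbonate group.

We have two ends on one molecule, C6 and O4, and two alkyne carbons on the other, and the pairing can go two ways. On the path we call substituted carbon at oxygen, C6-C8 and O4-C2 form, as in `CC(C)/[CH:6]=[S+:5]/[O-:4].COC(=O)OC[C:2]#[CH:8]>>COC(=O)OC[C:2]1=[CH:8][C@H:6](C(C)C)[S:5][O:4]1`, and the ring closes to `COC(=O)OC[C:2]1=[CH:8][C@H:6](C(C)C)[S:5][O:4]1`. On the path we call substituted carbon at carbon, C6-C2 and O4-C8 form, as in `CC(C)/[CH:6]=[S+:5]/[O-:4].COC(=O)OC[C:2]#[CH:8]>>COC(=O)OC[C:2]1=[CH:8][O:4][S:5][C@H:6]1C(C)C`, and the ring closes to `COC(=O)OC[C:2]1=[CH:8][O:4][S:5][C@H:6]1C(C)C`. In both drawn products C6-S5 drops to a single bond and C2-C8 drops to a double bond.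

From the structures alone, what should we look for? The forecaster reasoned that the carbonate would slightly deplete C2 through the methylene. The forecaster reasoned that the accepting orbital of the alkyne would then concentrate on C8. The forecaster expected that the nucleophilic C6 would seek C8 and that O4 would close onto C2. The forecaster argued that the isopropyl group on C6 and the carbonate methylene on C2 would get in each other's way on the substituted carbon at carbon path. The forecaster judged that the polarizing effect of the carbonate would be weak from one carbon away. The forecaster expected that the substituted carbon at oxygen path would have the lower barrier.

What follows is electronic energy at ωB97M-V/def2-TZVP on geometries from B3LYP-D3(BJ)/def2-SVP in the gas phase wherever nothing else is named, with each barrier counted from the separated molecules. On the direction, the blind forecast that the substituted carbon at oxygen path would have the lower barrier holds: the barrier in electronic energy above the separated molecules at ωB97M-V/def2-TZVP//B3LYP-D3(BJ)/def2-SVP in the gas phase on the substituted carbon at oxygen path, 18.2 kcal/mol, is lower than that on the substituted carbon at carbon path, 21.1 kcal/mol. The blind forecast of 2.0 kcal/mol for the gap by which the substituted carbon at oxygen path would lie below the other, both barriers taken in electronic energy above the separated molecules at ωB97M-V/def2-TZVP//B3LYP-D3(BJ)/def2-SVP in the gas phase, came out 0.9 kcal/mol too small, which counts as a hit.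

Now to the saddle points, where on each path the reacting atoms form a ring of five atoms. By bond order is meant the Wiberg bond order in the IAO basis, at B3LYP-D3(BJ)/def2-SVP. Take the pairing of C6 with C8. The optimised structure shows 2.13 Å for C6-C8 and 2.27 Å for O4-C2 at the transition state of the substituted carbon at oxygen path, and at the transition state of the substituted carbon at oxygen path, O4-C2 is less advanced than C6-C8. Now the pairing of C6 with C2, where the calculation has 2.31 Å for C6-C2 and 2.09 Å for O4-C8 at the transition state of the substituted carbon at carbon path. C6-C2 and O4-C8 are about equally far along at the transition state of the substituted carbon at carbon path.

Both saddle points now stand on the board, and we can set the two paths side by side. The substituted carbon at oxygen path is favoured over the substituted carbon at carbon path, of the paths computed. In numbers, the barrier in electronic energy above the separated molecules at ωB97M-V/def2-TZVP//B3LYP-D3(BJ)/def2-SVP in the gas phase of the substituted carbon at oxygen path lies 2.9 kcal/mol below that of the substituted carbon at carbon path.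

What separates the two structures? We ask how far the forming bonds have come. The mean share of their change in bond order that the two forming bonds have made at the transition state of the substituted carbon at carbon path, 30%, and that at the transition state of the substituted carbon at oxygen path, 30%, are about the same. How evenly do the two bonds share that progress? The synchronicity at the transition state of the substituted carbon at oxygen path, 0.75, is smaller than that at the transition state of the substituted carbon at carbon path, 0.97. And where on the path do the saddle points stand? The transition state is early in both paths.

What about the far end of each path, the two rings? The reaction energy in electronic energy between the separate, relaxed molecules of the two sides at ωB97M-V/def2-TZVP//B3LYP-D3(BJ)/def2-SVP in the gas phase on the substituted carbon at carbon path, -56.6 kcal/mol, and that on the substituted carbon at oxygen path, -56.9 kcal/mol, are about the same. And the level that supplied the geometries, what does it give for the two barriers? The barrier in electronic energy above the separated molecules at B3LYP-D3(BJ)/def2-SVP in the gas phase on the substituted carbon at oxygen path, 7.6 kcal/mol, is lower than that on the substituted carbon at carbon path, 9.7 kcal/mol.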